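Both paths start from one ring: `C[Si](C)(C)C[C:2]1=[CH:8][CH:6]=[CH:3][C@@H:9]1[SiH3:7]`. It has five carbons, C2, C8, C6, C3 and C9, with double bonds between C2 and C8 and between C6 and C3. C9 is the one saturated ring carbon and holds the silyl group through Si7. C2 holds the trimethylsilylmethyl group, and C3 holds a hydrogen. Both paths break Si7-C9. The silyl group leaves C9 and lands on a ring neighbour of C9. C9 has exactly two ring neighbours, C2 and C3, and that is the fork.

Path 1 goes to C3: `C[Si](C)(C)C[C:2]1=[CH:8][CH:6]=[CH:3][C@@H:9]1[SiH3:7]>>C[Si](C)(C)C[C:2]1=[CH:9][C@@H:3]([SiH3:7])[CH:6]=[CH:8]1`. Si7-C3 forms and Si7-C9 breaks. Around the ring, C8-C2 drops to a single bond and C3-C6 drops to a single bond, while C9-C2 rises to a double bond and C6-C8 rises to a double bond. C3 becomes the saturated ring carbon, with the silyl group and a hydrogen on it, and C2 keeps its group as a double-bond carbon.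

Path 2 goes to C2: `C[Si](C)(C)C[C:2]1=[CH:8][CH:6]=[CH:3][C@H:9]1[SiH3:7]>>C[Si](C)(C)C[C@:2]1([SiH3:7])[CH:8]=[CH:6][CH:3]=[CH:9]1`. The reactant is drawn here as the mirror image of the one above, but either enantiomer can take either path. Si7-C2 forms and Si7-C9 breaks. Here C2-C8 drops to a single bond and C6-C3 drops to a single bond, while C9-C3 rises to a double bond and C8-C6 rises to a double bond. C2 becomes the saturated ring carbon and carries no hydrogen: the silyl group and the trimethylsilylmethyl group both sit on it. Either way the product still has a five-membered ring with two double bonds and one saturated ring carbon. The two paths differ in which carbon that is.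

A convention for these notes: by bond order is meant the Wiberg bond order in the IAO basis, at B3LYP-D3(BJ)/def2-SVP. Then the open questions. How long are the two silicon-carbon distances at each transition state? How far have the changing bonds come there? How high is each barrier? And how do the two product sides compare with the reactant?

Start with path 1 and its two silicon-carbon distances. In the optimised structure, Si7-C3 at the transition state of path 1, 2.13 Å, and Si7-C9, 2.14 Å, are about the same. For path 2 the pair to read is Si7-C2 and Si7-C9. There, Si7-C2 at the transition state of path 2, 2.15 Å, and Si7-C9, 2.16 Å, are about the same.

Now the heights of the two saddle points. One convention for every energy below: the level is ωB97M-V/def2-TZVP//B3LYP-D3(BJ)/def2-SVP in the gas phase and the energies are given in electronic energy, unless something else is named; a barrier is counted from the reactant at its lowest located minimum. The calculation has it that the barrier in electronic energy above the reactant at its lowest located minimum at ωB97M-V/def2-TZVP//B3LYP-D3(BJ)/def2-SVP in the gas phase on path 1, 13.5 kcal/mol, and that on path 2, 13.2 kcal/mol, are about the same. As a gap, the barrier in electronic energy above the reactant at its lowest located minimum at ωB97M-V/def2-TZVP//B3LYP-D3(BJ)/def2-SVP in the gas phase of path 2 and that of path 1 lie 0.3 kcal/mol apart, which counts as about the same. On the choice between the two, path 2 and path 1 lie too close to name a winner.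

Next, what sets the two transition states apart? Take the progress of the changing bonds. In the computed structures, the two paths are about the same in the Si7-C9 distance, the mean share of their change in bond order that the two forming and breaking bonds have made and the synchronicity, all at the transition state. As for the position along the path, the transition state is central in both paths.

What differs is the product side. Path 1 ends with the two groups on two ring carbons, C2 and C3, and path 2 ends with both on C2. Setting the two product sides next to each other, the calculation finds that the reaction energy in electronic energy between the separate, relaxed molecules of the two sides at ωB97M-V/def2-TZVP//B3LYP-D3(BJ)/def2-SVP in the gas phase on path 2, 4.3 kcal/mol, is higher than that on path 1, -0.5 kcal/mol.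

Last entry, the pair of barriers again: the barrier in electronic energy above the reactant at its lowest located minimum at B3LYP-D3(BJ)/def2-SVP in the gas phase on path 1, 15.1 kcal/mol, and that on path 2, 14.9 kcal/mol, are about the same.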